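I start from the drawing, `CC(C)[C:2](=[CH2:3])[CH2:7][O:4][C:5]#[N:8]>>CC(C)[C:2]([CH2:3][N:8]=[C:5]=[O:4])=[CH2:7]`, and from the two bonds that are drawn as made and broken: N8-C3 has to form and O4-C7 has to break. As drawn, from left to right, this step is a [3,3]-sigmatropic rearrangement of an allylic cyanate or thiocyanate to an isocyanate or isothiocyanate. Now I read the atoms one by one. On the left, C7 carries O4, O4 carries C5, and C5 is triple-bonded to N8. C7 is joined to C2, which holds the isopropyl group and is double-bonded to the methylene end C3. On the right, N8 is bonded to C3, and C5 stands between N8 and O4. That settles the other bonds. C5-O4 rises to a double bond. C7-C2 rises to a double bond. C2-C3 drops to a single bond. N8-C5 is drawn triple on the left and double on the right. I list the reacting atoms: N8, C5, O4, C7, C2, C3. At the saddle point they form a ring of six atoms.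

The saddle point and the minima on both sides were optimised at B3LYP-D3(BJ)/def2-SVP, in the gas phase. Two questions are open. How high is the barrier at that level? And how far does the number differ at the other two levels, with those structures kept? I fix my terms now: read every energy as electronic energy at B3LYP-D3(BJ)/def2-SVP in the gas phase unless the sentence names something else, and every barrier as measured from the reactant at its lowest located minimum.

I take the geometry's own level and commit to it. The step has a barrier of 15.2 kcal/mol at B3LYP-D3(BJ)/def2-SVP in the gas phase, in electronic energy, above the reactant at its lowest located minimum. Its two ends stand at a reaction energy of -30.1 kcal/mol at B3LYP-D3(BJ)/def2-SVP in the gas phase, in electronic energy, between the reactant and the product, each at its lowest located minimum.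

Now I keep the structures and take a single point at the next level. The step has a barrier of 21.8 kcal/mol at M06-2X/6-311+G(d,p)//B3LYP-D3(BJ)/def2-SVP in the gas phase, in electronic energy, above the reactant at its lowest located minimum. Its two ends stand at a reaction energy of -25.1 kcal/mol at M06-2X/6-311+G(d,p)//B3LYP-D3(BJ)/def2-SVP in the gas phase, in electronic energy, between the reactant and the product, each at its lowest located minimum. I write down the shift. In electronic energy in the gas phase, the change from B3LYP-D3(BJ)/def2-SVP to M06-2X/6-311+G(d,p)//B3LYP-D3(BJ)/def2-SVP raises the barrier, counted from the reactant at its lowest located minimum, by 6.6 kcal/mol.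

One level remains, and I take a single point on those same structures. The step has a barrier of 19.4 kcal/mol at ωB97M-V/def2-TZVP//B3LYP-D3(BJ)/def2-SVP in the gas phase, in electronic energy, above the reactant at its lowest located minimum. Its two ends stand at a reaction energy of -26.4 kcal/mol at ωB97M-V/def2-TZVP//B3LYP-D3(BJ)/def2-SVP in the gas phase, in electronic energy, between the reactant and the product, each at its lowest located minimum. I close with this shift too. In electronic energy in the gas phase, the change from B3LYP-D3(BJ)/def2-SVP to ωB97M-V/def2-TZVP//B3LYP-D3(BJ)/def2-SVP raises the barrier, counted from the reactant at its lowest located minimum, by 4.2 kcal/mol.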